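Question: what does "the barrier" mean for the rearrangement of `[CH2:3]=[CH:4][O:1][CH2:7][C:6](=[CH2:5])Cl` to `C=C(Cl)CCC=O`, and how does it depend on the kind of energy, the starting point and the level?

Start with the structure as drawn. O1 links the vinyl group C4, C3 to the methylene C7. C7 is bonded to C6, which bears the chlorine and a double bond to the methylene C5. Six atoms, O1, C4, C3, C5, C6 and C7, make up the reacting ring, and its shape at the saddle point is a boat. C3-C5 forms and O1-C7 breaks. C4-O1 rises to a double bond, as does C7-C6. C3-C4 drops to a single bond, as does C6-C5. The product is an aldehyde with the chlorine still on C6.

The forecaster expected the boat shape to cost something against a chair. It reasoned that lone-pair donation and inductive pull of the chlorine would largely cancel, and it expected the barrier to stay close to that of the unsubstituted ether, slightly reduced. The forecaster thought that trading a carbon-carbon double bond for a carbonyl group would release energy, and it expected no correction from the chlorinated double bond.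

A convention is needed now: unless something else is named, an energy here is an electronic energy at M06-2X/def2-TZVP on geometries from B3LYP-D3(BJ)/def2-SVP in the gas phase, and a barrier is counted from the reactant at its lowest located minimum. The calculation gives a 37.9 kcal/mol barrier. On the height, the forecast of 32.0 kcal/mol for the barrier came out 5.9 kcal/mol too low. On the energy of reaction, the blind forecast of -18.0 kcal/mol for the reaction energy between the separate, relaxed molecules of the two sides at M06-2X/def2-TZVP came out 1.9 kcal/mol too low, which counts as a hit.

Zero-point energy is the vibrational energy that a molecule keeps in its ground state. At this level, going from electronic energy to electronic energy with zero-point energy lowers the barrier by 1.5 kcal/mol. Enthalpy adds the thermal energy content. Here going from electronic energy to enthalpy lowers the barrier by 1.9 kcal/mol. Free energy adds the entropy term, with every vibration treated as a harmonic oscillator. For this step, going from electronic energy to free energy (harmonic, 1 atm) moves the barrier by 0.6 kcal/mol, which counts as about the same. In the treatment of low modes after Grimme, the entropy of each vibration is a blend of a harmonic oscillator's and a free rotor's, with more of the rotor the softer the vibration. With it, going from electronic energy to free energy (low modes after Grimme, 1 atm) moves the barrier by 0.8 kcal/mol, which counts as about the same. The standard state fixes the concentration to which a free energy refers. The calculation gives a 37.3 kcal/mol barrier in free energy (harmonic, 1 M) above the reactant at its lowest located minimum at M06-2X/def2-TZVP//B3LYP-D3(BJ)/def2-SVP in the gas phase.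

The second choice is the starting point. The path itself ends in a minimum of its own, and from there the calculation gives a 36.4 kcal/mol barrier in electronic energy above the minimum at the reactant end of the path at M06-2X/def2-TZVP//B3LYP-D3(BJ)/def2-SVP in the gas phase.

The third choice is the level of theory, on an unchanged geometry: the same saddle point gives a barrier in electronic energy above the reactant at its lowest located minimum of 31.8 kcal/mol at B3LYP-D3(BJ)/def2-SVP, 34.7 kcal/mol at PBE0-D3(BJ)/def2-SVP, 38.5 kcal/mol at ωB97X-D/def2-SVP and 37.9 kcal/mol at M06-2X/def2-TZVP.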